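`[F:4][C:7][F:5].CC(C)(C1OCCO1)[C:8]#[CH:9]`

As drawn, C7 carries two fluorine atoms, F4 and F5, and no other substituent. In the alkyne, the terminal carbon C9 bears a hydrogen, while the internal carbon C8 is joined to a quaternary carbon. That carbon holds two methyl groups and the cyclic acetal ring. The step is drawn as `[F:4][C:7][F:5].CC(C)(C1OCCO1)[C:8]#[CH:9]>>CC(C)(C1OCCO1)[C:8]1=[CH:9][C@:7]1([F:4])[F:5]`. As drawn, from left to right, this step is an addition of a singlet carbene to an alkyne (a cyclopropene forms). In the drawn product, C7 is bonded to both C8 and C9, and C8-C9 stands as a double bond.

The forecaster reasoned that the two fluorine atoms would feed lone-pair density into the empty orbital on C7. It reasoned that this would leave the carbene stabilized and only mildly electrophilic. The forecaster expected the quaternary carbon on C8 to add some resistance to the approach. Slight electron release from that alkyl group should help such a carbene a little. The forecaster thought a triple bond would be less nucleophilic than a double bond, and that the linear alkyne would have to start bending. The barrier would then be expected to lie above that of the same carbene with a simple alkene. For the overall energy, the forecaster reasoned that two new carbon-carbon sigma bonds would outweigh the one alkyne pi bond consumed. It expected the cyclopropene product and the stabilized carbene to cut the energy released, and that the step would stay clearly downhill.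

How high, then, is the barrier? Barriers are counted from the separated molecules; unless something else is named they are given in electronic energy, in the gas phase, at ωB97M-V/def2-TZVP//B3LYP-D3(BJ)/def2-SVP. The calculation arrives at a 12.1 kcal/mol barrier in electronic energy above the separated molecules at ωB97M-V/def2-TZVP//B3LYP-D3(BJ)/def2-SVP in the gas phase. The blind forecast of 13.0 kcal/mol for the barrier in electronic energy above the separated molecules at ωB97M-V/def2-TZVP//B3LYP-D3(BJ)/def2-SVP in the gas phase came out 0.9 kcal/mol too high, which counts as a hit.

A second starting point is the complex of the two partners. From there the climb comes out as a 14.8 kcal/mol barrier in electronic energy above the complex of the two partners at ωB97M-V/def2-TZVP//B3LYP-D3(BJ)/def2-SVP in the gas phase. The distance between the two zeros can also be stated at the level of the geometries. Counted from the complex of the two partners the barrier in electronic energy at B3LYP-D3(BJ)/def2-SVP in the gas phase is 4.3 kcal/mol higher than counted from the separated molecules. Keep basis-set superposition in mind: with a double-zeta basis, partners that sit close use each other's basis functions, so the complex and the saddle point both come out a few kcal/mol too low relative to the separated molecules.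

The same geometries can also be carried to other levels of theory. Side by side, the barrier in electronic energy above the separated molecules in the gas phase, always with the saddle point and the minima on both sides as optimised at B3LYP-D3(BJ)/def2-SVP, comes to 5.3 kcal/mol at B3LYP-D3(BJ)/def2-SVP, 8.9 kcal/mol at M06-2X/6-311+G(d,p), 7.3 kcal/mol at M06-2X/6-31G(d) and 12.1 kcal/mol at ωB97M-V/def2-TZVP. Going from B3LYP-D3(BJ)/def2-SVP to M06-2X/6-311+G(d,p)//B3LYP-D3(BJ)/def2-SVP, in electronic energy in the gas phase, raises the barrier, counted from the separated molecules, by 3.6 kcal/mol. Going from B3LYP-D3(BJ)/def2-SVP to M06-2X/6-31G(d)//B3LYP-D3(BJ)/def2-SVP, in electronic energy in the gas phase, raises the barrier, counted from the separated molecules, by 2.0 kcal/mol.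

The step ends in the cyclopropene. The path closes with a -48.3 kcal/mol reaction energy in electronic energy between the minima at the two ends of the path at ωB97M-V/def2-TZVP//B3LYP-D3(BJ)/def2-SVP in the gas phase. The geometry level has a -53.4 kcal/mol reaction energy in electronic energy between the minima at the two ends of the path at B3LYP-D3(BJ)/def2-SVP in the gas phase. The two sides show a -51.0 kcal/mol reaction energy in electronic energy between the separate, relaxed molecules of the two sides at ωB97M-V/def2-TZVP//B3LYP-D3(BJ)/def2-SVP in the gas phase. The blind forecast of -34.0 kcal/mol for the reaction energy in electronic energy between the separate, relaxed molecules of the two sides at ωB97M-V/def2-TZVP//B3LYP-D3(BJ)/def2-SVP in the gas phase came out 17.0 kcal/mol too high.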